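`C=[C:4](C)[CH2:5][CH2:7][N:6](C)N`

Which bonds have to be made and broken between C4, C5, C7 and N6 in `C=[C:4](C)[CH2:5][CH2:7][N:6](C)N>>[CH2:5]=[CH2:7].C=[C:4](C)[N:6](C)N`? A carbon-nitrogen bond forms, a carbon-carbon bond breaks, a carbon-nitrogen bond breaks and a carbon-carbon single bond becomes a double bond: this step and the other members of its class, steps that start from one molecule, taken from two public data sets and computed anew, share this pattern of bonds. For the class it counts which bonds change and which of them share an atom, nothing else in the molecule; no member has more than 10 non-hydrogen atoms.

What is the reactant? It is an open-chain hydrazine, and N6 bears a methyl group, an amino group and C7. From C7 the chain runs through C5 to C4, and the methylene carbons C7 and C5 each carry two hydrogens. C4 is an alkene carbon: it bears a methyl group and C5, and a double bond joins it to a terminal methylene group.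

Where do the changes fall? At C4, C5-C4 breaks and N6-C4 forms. At N6, C7-N6 breaks as well. C7-C5, the bond between the two methylene carbons, rises to a double bond.

What shape do the reacting atoms take at the saddle point? There C4, C5, C7 and N6 form a ring of four atoms.

What is new in the products? C5 and C7 leave as ethene, `C=C`. The other product, `C=[C:4](C)[N:6](C)N`, has the new N6-C4 bond, which places N6 directly on the alkene carbon C4.

Gas phase, electronic energies, barriers from the minimum at the reactant end of the path; the geometries come from B3LYP-D3(BJ)/def2-SVP.

Between M06-2X/def2-TZVP and ωB97M-V/def2-TZVP this step's barrier moves by +0.8 kcal/mol: from 81.6 kcal/mol to 82.4 kcal/mol. That move has a median of +0.1 kcal/mol in its class (419 steps computed alike) and runs from -1.2 kcal/mol to +1.2 kcal/mol in eight of ten: this step lies inside that span. A small median move, +0.1 kcal/mol: the allowance is what to mind; for a next step computed alike expect the barrier at ωB97M-V/def2-TZVP within 1.3 kcal/mol of its barrier at M06-2X/def2-TZVP plus the class's median: eight of ten or more of the counted steps lay inside. With nothing added this step's barriers at M06-2X/def2-TZVP and at ωB97M-V/def2-TZVP lie 0.8 kcal/mol apart; the class's median added gives a sum of 81.7 kcal/mol, 0.7 kcal/mol away: within the allowance. This step is one of the 419 steps counted.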